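What does the step `N[C:7](=O)[NH:1][CH:2]=[O:9]>>[H]/[N:1]=[CH:2]/[O:9][C:7](N)=O` do to its atoms, how does its barrier stand between two kinds of calculation, and what is to be allowed for on a next step of its class? C7-O9 has to be made and C7-N1 has to be broken. A class here gathers steps in which the same bonds change; in this step a carbon-oxygen bond forms, a carbon-nitrogen bond breaks, a carbon-nitrogen single bond becomes a double bond and a carbon-oxygen double bond becomes a single bond; its fellow members are steps that start from one molecule, from two public data sets, recomputed here. The class takes in which changing bonds share an atom and leaves out all else in a structure; in size the members go up to 10 non-hydrogen atoms. The reactant is a urea that carries a formyl group on one of its nitrogens. C7 is the carbonyl carbon of the urea, and it bears an amino group, its own carbonyl oxygen and N1. N1 bears a hydrogen and links C7 to the formyl carbon C2. C2 bears a hydrogen and is double-bonded to O9. The carbamoyl group, which is C7 with its amino group and carbonyl oxygen, passes from N1 to O9. At the saddle point C7, N1, C2 and O9 are the four atoms of a ring. N1-C2 rises to a double bond and C2-O9 drops to a single bond. The product is a carbamate ester: C7 now bears O9 in place of N1, and N1, with its hydrogen, is the nitrogen of an imine whose carbon C2 bears a hydrogen and O9. Barriers from the minimum at the reactant end of the path, in electronic energy, in the gas phase, on geometries optimised at B3LYP-D3(BJ)/def2-SVP. The barrier of this step: 54.9 kcal/mol at B3LYP-D3(BJ)/def2-SVP; 52.9 kcal/mol at ωB97M-V/def2-TZVP; the move, -2.0 kcal/mol. The class's own record, 122 steps computed alike: a median move of -1.3 kcal/mol, eight of ten from -2.6 kcal/mol to +2.0 kcal/mol: this step lies inside that span. The class moves by -1.3 kcal/mol in the median, by less than its allowance; on a single step the median may help or not; the barrier at ωB97M-V/def2-TZVP of a next step computed alike is estimated by its barrier at B3LYP-D3(BJ)/def2-SVP with the class's median added, give or take 3.3 kcal/mol: eight of ten or more of the counted steps lay inside. If nothing is added, this step's barrier at B3LYP-D3(BJ)/def2-SVP is 2.0 kcal/mol off the one at ωB97M-V/def2-TZVP; adding the median gives 53.6 kcal/mol and leaves 0.7 kcal/mol: within the allowance. The 122 steps counted include this step.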